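Here is what a chemist has on the page: `[CH:6]#[N+:2][NH-:7].C[C:1]#[C:4]c1cc(F)cc(F)c1>>C[c:1]1[cH:6][n:2][nH:7][c:4]1-c1cc(F)cc(F)c1`. Going by the labels, the alkyne carbon C1 carries a methyl group and its neighbour C4 carries a phenyl ring with two fluorines on it. In the other molecule, C6 bears one hydrogen and is triple-bonded to the positively charged N2. N2 is joined to N7, which bears one hydrogen and the negative charge. Two bonds must form: C6-C1 and N7-C4. The product has a five-membered ring of C1, C6, N2, N7 and C4, with the methyl group and the aryl ring on neighbouring ring carbons.

As drawn, from left to right, this step is a 1,3-dipolar cycloaddition of a nitrile imine to an alkyne.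

The forecaster reasoned that the dipole was a reactive one with a small energy gap. It thought the alkyne a decent partner, and it reasoned that the triple bond must distort more than an alkene would. The forecaster judged that these points should set the barrier above the complex of the two molecules. The forecaster reasoned that two pi bonds were traded for two sigma bonds. It reasoned that the product gained a pyrazole ring conjugated with the aryl ring, and it thought the dipole would lose its charge-separated character. It concluded that the step should run steeply downhill.

Here the level is ωB97M-V/def2-TZVP//B3LYP-D3(BJ)/def2-SVP in the gas phase, energies are told in electronic energy and a barrier is measured from the complex of the two partners, save where something else is named. The calculation gives a barrier of 14.5 kcal/mol in electronic energy above the complex of the two partners at ωB97M-V/def2-TZVP//B3LYP-D3(BJ)/def2-SVP in the gas phase. As to that climb, the blind forecast of 12.0 kcal/mol for the barrier in electronic energy above the complex of the two partners at ωB97M-V/def2-TZVP//B3LYP-D3(BJ)/def2-SVP in the gas phase lies 2.5 kcal/mol under the calculated value.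

Other kinds of energy put their own figure on the same saddle point. Zero-point energy comes next, with a barrier of 14.6 kcal/mol in electronic energy with zero-point energy above the complex of the two partners at ωB97M-V/def2-TZVP//B3LYP-D3(BJ)/def2-SVP in the gas phase. Enthalpy brings a barrier of 13.6 kcal/mol in enthalpy above the complex of the two partners at ωB97M-V/def2-TZVP//B3LYP-D3(BJ)/def2-SVP in the gas phase. Free energy brings a barrier of 17.4 kcal/mol in free energy (harmonic, 1 atm) above the complex of the two partners at ωB97M-V/def2-TZVP//B3LYP-D3(BJ)/def2-SVP in the gas phase. With the low modes handled separately, the calculation has a barrier of 16.1 kcal/mol in free energy (low modes after Grimme, 1 atm) above the complex of the two partners at ωB97M-V/def2-TZVP//B3LYP-D3(BJ)/def2-SVP in the gas phase.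

A standard state is the reference concentration of dissolved species at which a free energy is quoted. On that footing the harmonic route gives a barrier of 17.4 kcal/mol in free energy (harmonic, 1 M) above the complex of the two partners at ωB97M-V/def2-TZVP//B3LYP-D3(BJ)/def2-SVP in the gas phase, and the low-mode route gives a barrier of 16.1 kcal/mol in free energy (low modes after Grimme, 1 M) above the complex of the two partners at ωB97M-V/def2-TZVP//B3LYP-D3(BJ)/def2-SVP in the gas phase.

Other methods on the same geometries are the next thing to check. Level after level on the same structures (the saddle point and the minima on both sides, from B3LYP-D3(BJ)/def2-SVP), the barrier in electronic energy above the complex of the two partners in the gas phase reads 13.6 kcal/mol at B3LYP-D3(BJ)/def2-SVP, 14.3 kcal/mol at M06-2X/6-311+G(d,p), 15.7 kcal/mol at M06-2X/def2-TZVP, 16.6 kcal/mol at ωB97X-D/def2-TZVP and 14.5 kcal/mol at ωB97M-V/def2-TZVP. Each of those figures can be read against the method that made the geometries. Set against B3LYP-D3(BJ)/def2-SVP, M06-2X/6-311+G(d,p)//B3LYP-D3(BJ)/def2-SVP moves the barrier, counted from the complex of the two partners, by 0.7 kcal/mol: the two values count as about the same; both barriers are in electronic energy in the gas phase. In the same comparison, set against B3LYP-D3(BJ)/def2-SVP, M06-2X/def2-TZVP//B3LYP-D3(BJ)/def2-SVP raises the barrier, counted from the complex of the two partners, by 2.1 kcal/mol; both barriers are in electronic energy in the gas phase. Then, set against B3LYP-D3(BJ)/def2-SVP, ωB97X-D/def2-TZVP//B3LYP-D3(BJ)/def2-SVP raises the barrier, counted from the complex of the two partners, by 3.0 kcal/mol; both barriers are in electronic energy in the gas phase.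

Where the step leads is the last question. The step ends with a reaction energy that comes to -104.1 kcal/mol in electronic energy between the minima at the two ends of the path at ωB97M-V/def2-TZVP//B3LYP-D3(BJ)/def2-SVP in the gas phase. The same path shows a reaction energy that comes to -100.4 kcal/mol in electronic energy between the minima at the two ends of the path at B3LYP-D3(BJ)/def2-SVP in the gas phase. The blind forecast of -72.0 kcal/mol for the reaction energy in electronic energy between the minima at the two ends of the path at ωB97M-V/def2-TZVP//B3LYP-D3(BJ)/def2-SVP in the gas phase lies 32.1 kcal/mol over the calculated value.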